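A: The bonds to name in `O=[C:6]=[CH:5]/[CH:2]=[CH:1]\[CH:9]=[CH:3]/c1ccoc1>>O=[C:6]1[CH:5]=[CH:2][CH:1]=[CH:9][C@@H:3]1c1ccoc1` are few. C6-C3 forms and closes the ring.

B: And what is drawn as breaking?

A: Nothing is drawn as breaking. C6-C5 drops to a single bond, C5-C2 rises to a double bond, C2-C1 drops to a single bond, C1-C9 rises to a double bond, and C9-C3 drops to a single bond. C6 keeps its oxygen, and C3 carries its hydrogen and the furan ring on both sides of the arrow.

B: What is the product, then?

A: The product holds a six-membered carbon ring with a ketone in it.

A: The step drawn here, read from left to right, is a six-electron ring closure of a dienylketene to a cyclohexa-2,4-dienone.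

B: Then the questions. How high is the saddle point, and which number earns the name barrier? What happens to that number as the kind of energy changes? From where is it counted?

A: Barriers are counted from the reactant at its lowest located minimum; unless something else is named they are given in electronic energy, in the gas phase, at ωB97M-V/def2-TZVP//B3LYP-D3(BJ)/def2-SVP. On that count the calculation gives a barrier of 18.5 kcal/mol in electronic energy above the reactant at its lowest located minimum at ωB97M-V/def2-TZVP//B3LYP-D3(BJ)/def2-SVP in the gas phase.

B: Now the zero-point energy.

A: With that term the saddle point carries a barrier of 18.0 kcal/mol in electronic energy with zero-point energy above the reactant at its lowest located minimum at ωB97M-V/def2-TZVP//B3LYP-D3(BJ)/def2-SVP in the gas phase. In the calculation, going from electronic energy to electronic energy with zero-point energy at B3LYP-D3(BJ)/def2-SVP in the gas phase moves the barrier, counted from the reactant at its lowest located minimum, by 0.5 kcal/mol, which counts as about the same.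

B: Enthalpy next?

A: For the same saddle point, the computed value is a barrier of 17.2 kcal/mol in enthalpy above the reactant at its lowest located minimum at ωB97M-V/def2-TZVP//B3LYP-D3(BJ)/def2-SVP in the gas phase. As a shift, going from electronic energy to enthalpy at B3LYP-D3(BJ)/def2-SVP in the gas phase lowers the barrier, counted from the reactant at its lowest located minimum, by 1.3 kcal/mol.

B: And free energy, with the harmonic treatment?

A: The harmonic treatment gives a barrier of 19.8 kcal/mol in free energy (harmonic, 1 atm) above the reactant at its lowest located minimum at ωB97M-V/def2-TZVP//B3LYP-D3(BJ)/def2-SVP in the gas phase. Counted as a shift, going from electronic energy to free energy (harmonic, 1 atm) at B3LYP-D3(BJ)/def2-SVP in the gas phase raises the barrier, counted from the reactant at its lowest located minimum, by 1.3 kcal/mol.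

B: What do the low modes do?

A: Treated after Grimme, they give a barrier of 19.2 kcal/mol in free energy (low modes after Grimme, 1 atm) above the reactant at its lowest located minimum at ωB97M-V/def2-TZVP//B3LYP-D3(BJ)/def2-SVP in the gas phase.

B: What is a standard state, and what does it do to these values?

A: For a dissolved species, the standard state of a free energy is the reference concentration at which that species is counted. The harmonic treatment at that reference gives a barrier of 19.8 kcal/mol in free energy (harmonic, 1 M) above the reactant at its lowest located minimum at ωB97M-V/def2-TZVP//B3LYP-D3(BJ)/def2-SVP in the gas phase. The Grimme treatment there gives a barrier of 19.2 kcal/mol in free energy (low modes after Grimme, 1 M) above the reactant at its lowest located minimum at ωB97M-V/def2-TZVP//B3LYP-D3(BJ)/def2-SVP in the gas phase.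

B: All of these start from the reactant at its lowest located minimum. Is there a second starting point?

A: The path itself ends on the reactant side in a minimum of its own. The calculation has a barrier of 16.4 kcal/mol in electronic energy above the minimum at the reactant end of the path at ωB97M-V/def2-TZVP//B3LYP-D3(BJ)/def2-SVP in the gas phase.

B: Where does the step lead?

A: The step shows a reaction energy in electronic energy between the minima at the two ends of the path at B3LYP-D3(BJ)/def2-SVP in the gas phase that comes to -22.0 kcal/mol. It also shows a reaction energy in electronic energy between the minima at the two ends of the path at ωB97M-V/def2-TZVP//B3LYP-D3(BJ)/def2-SVP in the gas phase that comes to -24.0 kcal/mol.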